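On seeing the two structures, the forecaster thought of a ring closure in which the two new bonds would form in one event. What is drawn can be read by anyone. Partner A is `C=CC[N+:9](=[CH2:5])[O-:4]`, which bears O4, C5 and N9, and partner B is `[CH2:2]=[CH:6]C(F)(F)F`, which bears C2 and C6. In the product `C=CC[N:9]1[CH2:5][CH2:2][C@H:6](C(F)(F)F)[O:4]1` a ring of five atoms holds O4, N9, C5, C2 and C6, with the trifluoromethyl group on C6 and the allyl group on N9. C5-C2 forms and O4-C6 forms. In the drawn structures C5-N9 drops to a single bond, and C2-C6 drops to a single bond.

What did the forecaster make of the groups? The forecaster reasoned that the trifluoromethyl group would pull electron density out of the alkene. It reasoned that the methylene end C2 would then be the more electrophilic and more open carbon. The forecaster mistook C5 for the carrier of the nucleophilic character of its molecule, a role that in a nitrone belongs to the oxygen, and so expected C5 to reach C2 at the closer range. O4 was expected to approach C6 from a greater distance. For the height of the climb, the forecaster argued that the alkene would be activated and that its counterpart would be small and open, so the barrier should lie in a moderate range. Both forming bonds were expected to stand well off their ring values at the saddle point, and the two double bonds should be only partly disturbed. From that the forecaster concluded that the transition state would lie early.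

What has to be known before any of this is weighed? Whether the stationary point is a saddle point of this reaction at all. The optimised exo structure, in which the reacting atoms form a ring of five atoms, has a single imaginary frequency of 373i cm-1, and along the path the bonds change in one stage.

Next, how far apart are the carbon atoms that join? The saddle point has a C5-C2 distance of 2.14 Å at the transition state, to be set against a C5-C2 distance of 1.54 Å at the product end of the path. For the carbon-carbon contact, the blind forecast of 2.15 Å for C5-C2 at the transition state came out 0.01 Å too long, which counts as a hit.

And the oxygen end? There the geometry shows an O4-C6 distance of 2.16 Å, while the finished ring has an O4-C6 distance of 1.43 Å at the product end of the path. The blind forecast of 2.30 Å for O4-C6 at the transition state came out 0.14 Å too long, which counts as a hit.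

Distances alone leave open what the electrons have done. A convention is needed here: bond orders are Wiberg bond orders in the IAO basis and charges are IAO charges, at B3LYP-D3(BJ)/def2-SVP. By that count the bond order of O4-C6 at the transition state, 0.32, is smaller than that of C5-C2, 0.41. The bonds already present in the reactants can be asked about in the same way: the calculation finds a C5-N9 bond order of 1.36 at the transition state, a C2-C6 bond order of 1.53 and an N9-O4 bond order of 1.24. How much of the way is that? On average the two forming bonds stand at 35% of their change in bond order. On where the saddle point lies along the path, the blind forecast that the transition state would be early holds: this is an early transition state.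

Does charge pass between the two molecules? Partner A has given up 0.06 e of charge at the transition state, and partner B has taken up 0.06 e of charge at the transition state. The frontier orbitals can be put beside this: the gap from the HOMO of partner A to the LUMO of partner B at B3LYP-D3(BJ)/def2-SVP, 5.2 eV, is smaller than the gap from the HOMO of partner B to the LUMO of partner A at B3LYP-D3(BJ)/def2-SVP, 7.7 eV.

Now the energies, which need their own convention: unless something else is named, an energy here is an electronic energy at ωB97M-V/def2-TZVP on geometries from B3LYP-D3(BJ)/def2-SVP in the gas phase, and a barrier is counted from the separated molecules. What does it cost to bend each molecule into its shape at the saddle point? The electronic distortion energy of partner A at B3LYP-D3(BJ)/def2-SVP in the gas phase, 13.2 kcal/mol, is larger than that of partner B, 8.5 kcal/mol. Against that cost stands an electronic interaction energy of -18.4 kcal/mol between the two distorted partners at the transition state at B3LYP-D3(BJ)/def2-SVP in the gas phase.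

How much does the medium matter to the climb? As one sample, going from the gas phase to a conductor-like polarizable continuum model of acetonitrile at B3LYP-D3(BJ)/def2-SVP, in electronic energy, raises the barrier, counted from the separated molecules, by 1.8 kcal/mol.

How much heat is at stake over the whole step? The computed balance is a reaction energy in electronic energy between the separate, relaxed molecules of the two sides at ωB97M-V/def2-TZVP//B3LYP-D3(BJ)/def2-SVP in the gas phase that comes to -37.5 kcal/mol.

Finally, how high is the climb itself, and how much does the answer depend on the method? On the geometries optimised at B3LYP-D3(BJ)/def2-SVP, the saddle point's and those of the minima on both sides, the barrier in electronic energy above the separated molecules in the gas phase comes to 3.2 kcal/mol at B3LYP-D3(BJ)/def2-SVP, 1.6 kcal/mol at PBE0-D3(BJ)/def2-SVP, 5.4 kcal/mol at ωB97X-D/def2-SVP, 10.7 kcal/mol at ωB97X-D/def2-TZVP and 8.8 kcal/mol at ωB97M-V/def2-TZVP. As to that height, the blind forecast of 13.0 kcal/mol for the barrier in electronic energy above the separated molecules at ωB97M-V/def2-TZVP//B3LYP-D3(BJ)/def2-SVP in the gas phase came out 4.2 kcal/mol too high.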